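The reaction as drawn is `C[c:3]1nc[cH:1][n:2][n:4]1.CC(C)(C)[C:8]#[CH:9]>>CC(C)(C)[c:8]1[c:3](C)nc[cH:1][cH:9]1.[N:2]#[N:4]`. A methyl group sits on C3, which stands between N4 and the unlabelled ring nitrogen. C1 carries a hydrogen and is bonded to N2. At the two ends of the triple bond, C8 bears a tert-butyl group and C9 a hydrogen. Partner A is `C[c:3]1nc[cH:1][n:2][n:4]1`, which bears C1, N2, C3 and N4, and partner B is `[CH:9]#[C:8]C(C)(C)C`, which bears C8 and C9.

As drawn, from left to right, this step is a Diels-Alder reaction of a triazine or pyridazine with an alkyne in which dinitrogen leaves in the same kinetic step. From the saddle point the path followed at this level leads down to the aromatic ring and dinitrogen and passes the bicyclic adduct's geometry without stopping at a minimum.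

Which bonds have to change? C3-C8 and C1-C9 form, and C3-N4 and N2-C1 break. The carbon with the tert-butyl group joins the carbon with the methyl group, so these two groups end up on neighbouring atoms of the product ring. N2 and N4 stay joined and leave as dinitrogen.

What do the four bonds look like at the saddle point? The two that break start out with C3-N4 measuring 1.34 Å at the reactant end of the path and N2-C1 measuring 1.33 Å. The optimised saddle point has C3-C8 at 2.51 Å and C1-C9 at 1.98 Å and C3-N4 at 1.38 Å and N2-C1 at 1.39 Å at the transition state.

How far has each bond come by then? Here a convention is needed: bond orders are Wiberg bond orders in the IAO basis and charges are IAO charges, at B3LYP-D3(BJ)/def2-SVP. Among the new bonds, C3-C8 has covered 19% of the way to its product bond order at the transition state, and C1-C9 has covered 31% of the way to its product bond order. Among the ring bonds that break, C3-N4 has covered 13% of the way to its product bond order, and N2-C1 has covered 18% of the way to its product bond order. Over all four, the four forming and breaking bonds have made 20% of their change in bond order on average, and the transition state is early.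

Which bond moves in the motion across the saddle point? The structure has a single imaginary frequency of 513i cm-1. In that mode, C1-C9 makes up 73% of the stretching of the four forming and breaking bonds in the imaginary mode, and C3-C8 makes up 24% of the stretching of the four forming and breaking bonds in the imaginary mode.

Which bonds change first along the path? Along the path C1-C9 changes before C3-N4, and along the path N2-C1 lags behind C1-C9. Along the path N2-C1 and C3-N4 change together. The path runs in two stages through a single transition state, with no minimum between them.

Which pairing of frontier orbitals lies closer in energy? The gap from the HOMO of partner B to the LUMO of partner A at B3LYP-D3(BJ)/def2-SVP, 5.2 eV, is smaller than the gap from the HOMO of partner A to the LUMO of partner B at B3LYP-D3(BJ)/def2-SVP, 7.7 eV.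

How high is the climb, and where does the step end? Here the level is B3LYP-D3(BJ)/def2-TZVP//B3LYP-D3(BJ)/def2-SVP in the gas phase, energies are told in electronic energy and a barrier is measured from the separated molecules, save where something else is named. The calculation gives a barrier of 28.6 kcal/mol at B3LYP-D3(BJ)/def2-TZVP//B3LYP-D3(BJ)/def2-SVP in the gas phase, in electronic energy, above the separated molecules. For the whole step, from the two partners to the two products, it finds a reaction energy of -88.7 kcal/mol at B3LYP-D3(BJ)/def2-TZVP//B3LYP-D3(BJ)/def2-SVP in the gas phase, in electronic energy, between the separate, relaxed molecules of the two sides.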